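Notes to self on this step, `COC(=O)C[N+:7](=[CH2:3])[O-:1].N#C[C:2](C#N)=[CH2:8]>>COC(=O)C[N:7]1[CH2:3][CH2:8][C:2](C#N)(C#N)[O:1]1`: C3-C8 and O1-C2 are the two bonds to make, and nothing is drawn as breaking outright. C3-N7 drops to a single bond, and C8-C2 drops to a single bond. N7-O1 is drawn single on both sides, so the drawn structures show no change there.

Now each side in turn. On the left stands the nitrone `[CH2:3]=[N+:7]([O-:1])CC(=O)OC`. N7 carries a formal positive charge and O1 a formal negative charge. N7 is double-bonded to the methylene carbon C3, and its third substituent is a methylene group bearing the ester group. Next comes the alkene `[CH2:8]=[C:2](C#N)C#N`. C8 is its methylene end, double-bonded to C2, and C2 bears both cyano groups and has no hydrogen.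

Pairing the ends as drawn: the three-atom unit O1, N7, C3 takes up the two-atom unit C2, C8. C3 joins C8, so methylene meets methylene, and O1 joins C2, the carbon with the cyano groups.

The result is `COC(=O)C[N:7]1[CH2:3][CH2:8][C:2](C#N)(C#N)[O:1]1`. Walk around its ring: N7, C3, C8, C2, O1 and back to N7, a five-membered ring. The formal charges are gone. C2 now has four single bonds, to O1, to C8 and to the two cyano carbons. C3 and C8 are neighbouring methylene groups, and N7 is bonded to O1, C3 and the side chain. The ester group and both cyano groups stay attached as they were, and their own bonds take no part in the change.

At the saddle point the reacting atoms O1, C2, C3, N7 and C8 form a ring of five atoms. How high is the pass to that ring?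

Each number in a solvent rests on single points at the gas-phase geometries, in electronic energy at B3LYP-D3(BJ)/def2-SVP, and is set against the gas phase; the barrier is counted from the complex of the two partners; up to 0.5 kcal/mol counts as about the same. The calculation gives a barrier of 6.9 kcal/mol in the gas phase. Acetonitrile lowers the barrier by 0.7 kcal/mol in the conductor-like model and lowers it by 1.5 kcal/mol in SMD. Toluene lowers the barrier by 0.4 kcal/mol in the conductor-like model and lowers it by 0.9 kcal/mol in SMD: the first counts as about the same as in the gas phase. Between the two solvents in the conductor-like model the barrier differs by 0.3 kcal/mol, which counts as about the same. The charges are IAO charges. The labelled atoms are the oxygen O1 and nitrogen N7 of the nitrone, its methylene carbon C3, the cyano-bearing carbon C2 and the methylene end C8 of the alkene; C3-C8 and O1-C2 form, C3-N7 and C8-C2 drop to single bonds, and N7-O1 is drawn single on both sides. Signs aside, the labelled atoms bear 0.15 e less charge at the transition state than at the reactant end of the path. Take 100 steps computed alike whose labelled atoms bear over 0.10 e less charge, signs aside, at the transition state: acetonitrile in the conductor-like model lowers the barrier in 31 of them, leaves it about the same in 36 and raises it in 33; this step is among the 31 with the lower barrier; in SMD acetonitrile lowers this step's barrier.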